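`[H]/N=[C:5](/N)[N:3](N)/[C:8](N)=[N:9]/[H]`

What does it take to make C5-N9 and break N3-C5 in `[H]/N=[C:5](/N)[N:3](N)/[C:8](N)=[N:9]/[H]>>[H]/N=[C:5](/N)[NH:9]/[C:8](N)=[N:3]/N`?

A carbon-nitrogen bond forms, a carbon-nitrogen bond breaks, a carbon-nitrogen single bond becomes a double bond and a carbon-nitrogen double bond becomes a single bond: this pattern the step shares with the other members of its class, steps that start from one molecule, all from two public data sets, all recomputed alike.

For the class it counts which bonds change and which of them share an atom, nothing else in the molecule; no member has more than 9 non-hydrogen atoms.

What is the reactant? It is a neutral open chain in which two carbons, C5 and C8, are joined through N3, and each of these carbons carries three nitrogens. N3 bears no hydrogen: its three single bonds go to C5, to C8 and to an amino group. C5 bears an amino group and an imino group. C8 bears an amino group and a double bond to N9, and N9 carries one hydrogen.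

Which atoms take part? Four do: N3, C5, C8 and N9. C5 changes its nitrogen partner, as N3-C5 breaks and C5-N9 forms. N3-C8 rises to a double bond, and C8-N9 drops to a single bond. At the saddle point these four reacting atoms form a ring of four atoms.

What is new in the product? N9 now bears C5, C8 and one hydrogen, and it links the two carbons. N3 now bears C8, by a double bond, and its amino group.

On geometries from B3LYP-D3(BJ)/def2-SVP throughout: electronic energies in the gas phase, with barriers from the minimum at the reactant end of the path.

This step's barrier is 53.0 kcal/mol at B3LYP-D3(BJ)/def2-SVP and 51.8 kcal/mol at ωB97M-V/def2-TZVP: it moves by -1.2 kcal/mol.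

Of its class 83 steps are computed alike: for them that move has a median of -0.6 kcal/mol, and eight of ten lie between -2.2 kcal/mol and +4.5 kcal/mol: this step lies inside that span.

Here the allowance outweighs the class's median move, -0.6 kcal/mol; the barrier at ωB97M-V/def2-TZVP of a next step computed alike is estimated by its barrier at B3LYP-D3(BJ)/def2-SVP with the class's median added, give or take 5.1 kcal/mol: of the steps counted, eight of ten or more bear that out.

With nothing added this step's barrier at B3LYP-D3(BJ)/def2-SVP lies 1.2 kcal/mol from the one at ωB97M-V/def2-TZVP; the class's median brings it to 52.4 kcal/mol, which is 0.6 kcal/mol off: within the allowance.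

The 83 steps counted include this step.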